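Student: Given `Clc1ccc([C:10]([CH:2]=[C:6]=[O:5])=[O:1])cc1.CO[C:3]#[CH:9]>>CO[c:3]1[o:1][c:10](-c2ccc(Cl)cc2)[cH:2][c:6](=[O:5])[cH:9]1`, how high is the barrier, and what does the transition state look like?

Tutor: Let us begin where a forecaster began, with nothing but the two structures. The forecaster thought that O1, C10, C2 and the central ketene carbon C6 would serve as a four-atom component, and that the alkyne would supply C3 and C9. The step drawn here, read from left to right, is a [4+2] cycloaddition of an alpha-oxoketene with an alkyne to a 4H-pyran-4-one. Partner A is `[O:5]=[C:6]=[CH:2][C:10](=[O:1])c1ccc(Cl)cc1`, which bears O1, C2, O5, C6 and C10, and partner B is `[CH:9]#[C:3]OC`, which bears C3 and C9.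

Before going on, read the drawings with me. In partner A, C10 is a carbonyl carbon bonded to O1, to the chlorinated aryl ring and to C2. C2 is double-bonded to C6, and C6 is double-bonded to O5. In partner B, C3 bears the methoxy group and is triple-bonded to C9, which carries a hydrogen. The product is a six-membered ring with one oxygen in it. Two bonds form, O1-C3 and C6-C9. In the product, C6 is a ring carbonyl carbon that keeps O5, C3 keeps the methoxy group, and C10 keeps the aryl ring.

Now follow the forecaster from there. The forecaster judged C6 to be strongly electrophilic, with its cumulated carbonyl and its conjugation through C2 to the aryl ketone. The forecaster reasoned that the methoxy group would donate its lone pair into the triple bond and that C9 would become nucleophilic. C3 should then be the site that pairs with O1. The forecaster concluded that C9 would attack C6 and that O1 would close onto C3. It reasoned that this polarity match would advance C6-C9 at the transition state and would leave the O1-C3 distance long. The forecaster argued that the strongly exothermic outcome would put the transition state early. It expected the complementary polarisation of the two partners to keep the barrier down. It also expected the count from the complex to include an entropic cost of ordering.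

Let us take the saddle point itself, one item at a time. For the new carbon-carbon link, the optimised structure has C6-C9 at 2.11 Å at the transition state. The forecast of 2.15 Å for C6-C9 came out 0.04 Å too long, which counts as a hit. The link to the ring oxygen stands as O1-C3 at 2.66 Å. The forecast of 2.75 Å for O1-C3 came out 0.09 Å too long, which counts as a hit. For scale, compare O1-C3 at 1.35 Å at the product end of the path and C6-C9 at 1.46 Å.

Distances are one way of looking at a bond, and electron sharing is another. Charges are IAO charges and bond orders are Wiberg bond orders in the IAO basis, at B3LYP-D3(BJ)/def2-SVP. The bond order of C6-C9 at the transition state, 0.30, is larger than that of O1-C3, 0.02. Put as progress along the path, C6-C9 stands at 27% of its change in bond order at the transition state, and O1-C3 stands at 2% of its change in bond order. The two forming bonds have made 15% of their change in bond order on average. What of the transition state as a whole? The blind forecast that the transition state would be early holds: this is an early transition state. The path has a single stage, and along the path O1-C3 lags behind C6-C9.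

You should also see the bonds that were there from the start. Within the chain of partner A, the calculation has a C10-C2 bond order of 1.17 at the transition state, a C2-C6 bond order of 1.47 and an O1-C10 bond order of 1.64. The ketene oxygen and the alkyne complete the set with an O5-C6 bond order of 1.95 and a C3-C9 bond order of 2.41.

Next we need energies, so here is the convention. Unless something else is named, an energy here is a free energy (low modes after Grimme, 1 atm) at ωB97M-V/def2-TZVP on geometries from B3LYP-D3(BJ)/def2-SVP in the gas phase, and a barrier is counted from the complex of the two partners. The frontier orbitals come in their own unit. Partner A has the HOMO of partner A at -7.1 eV at B3LYP-D3(BJ)/def2-SVP and the LUMO of partner A at -2.0 eV at B3LYP-D3(BJ)/def2-SVP. Partner B has the HOMO of partner B at -6.6 eV at B3LYP-D3(BJ)/def2-SVP and the LUMO of partner B at 1.3 eV at B3LYP-D3(BJ)/def2-SVP. Pairing them across the two molecules, the gap from the HOMO of partner B to the LUMO of partner A at B3LYP-D3(BJ)/def2-SVP, 4.6 eV, is smaller than the gap from the HOMO of partner A to the LUMO of partner B at B3LYP-D3(BJ)/def2-SVP, 8.4 eV.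

What does it cost to bring each molecule into its shape at the saddle point? The electronic distortion energy of partner A at B3LYP-D3(BJ)/def2-SVP in the gas phase, 15.9 kcal/mol, is larger than that of partner B, 5.2 kcal/mol. Against those two costs stands an electronic interaction energy of -18.4 kcal/mol between the two distorted partners at the transition state at B3LYP-D3(BJ)/def2-SVP in the gas phase. The 15.9 kcal/mol of electronic energy to distort partner A, the 5.2 kcal/mol of electronic energy to distort partner B and the electronic interaction energy of -18.4 kcal/mol between them add up to the barrier of 2.7 kcal/mol in electronic energy above the separated molecules at B3LYP-D3(BJ)/def2-SVP in the gas phase.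

Two questions remain, and yours comes at the end. Over the whole step, the calculation arrives at a reaction energy in free energy (low modes after Grimme, 1 atm) between the minima at the two ends of the path at ωB97M-V/def2-TZVP//B3LYP-D3(BJ)/def2-SVP in the gas phase that comes to -56.4 kcal/mol. As for the height of the climb, the answer is a barrier of 16.1 kcal/mol in free energy (low modes after Grimme, 1 atm) above the complex of the two partners at ωB97M-V/def2-TZVP//B3LYP-D3(BJ)/def2-SVP in the gas phase. The blind forecast of 17.0 kcal/mol for the barrier in free energy (low modes after Grimme, 1 atm) above the complex of the two partners at ωB97M-V/def2-TZVP//B3LYP-D3(BJ)/def2-SVP in the gas phase came out 0.9 kcal/mol too high, which counts as a hit.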